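Let us take this one together, and keep the labels in view as you read the reaction as drawn: `COC(=O)[c:8]1[n:1][n:7][cH:5][n:3][n:10]1.c1cncc([C:4]#[CH:9])c1>>COC(=O)[C@@:8]12[N:1]=[N:7][C@@H:5]([N:3]=[N:10]1)[C:4](c1cccnc1)=[CH:9]2`.

Begin with what the drawing tells you. On the left of the arrow stands a six-membered ring. It holds four nitrogen atoms, N1, N7, N3 and N10, and two carbon atoms, C8 and C5. C8 carries the methyl ester group, and C5 carries a hydrogen atom. Walk round the ring and you see that these two carbons stand opposite each other, with N1 and N7 on one side and N10 and N3 on the other.

Now the other molecule. C4 and C9 are joined by a triple bond. C9 is the terminal carbon and carries a hydrogen atom, and C4 carries the pyridine ring. Two bonds form: C8-C9 joins the carbon with the ester group to the terminal carbon, and C5-C4 joins the ring carbon with the hydrogen atom to the carbon with the pyridine ring.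

Read the right side of the arrow in the same way. C8 and C5 are now linked by three bridges of two atoms each: N1 and N7, N10 and N3, C9 and C4. Each bridge holds a double bond in the drawing. C8-N1, C8-N10, N7-C5 and N3-C5 each drop to a single bond, while N1-N7 and N10-N3 each rise to a double bond. C9-C4 goes from a triple bond on the left to a double bond on the right.

As drawn, from left to right, this step is a Diels-Alder reaction of an azine with an alkyne.

Now let us turn to the calculation. Bond orders are Wiberg bond orders in the IAO basis and charges are IAO charges. Here the level is B3LYP-D3(BJ)/def2-SVP in the gas phase, energies are told in electronic energy and a barrier is measured from the complex of the two partners, save where something else is named. The path runs in one stage.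

Keep your eye on C8-C9 and C5-C4. 26% into the stretch of the path in which the bonds change, the electronic energy at B3LYP-D3(BJ)/def2-SVP in the gas phase stands at 16.3 kcal/mol above the complex of the two partners; C8-C9 is 2.25 Å long (bond order 0.20), C5-C4 is 2.49 Å long (0.12).

Where does the transition state lie? The transition state lies at 41% of the stretch of the path in which the bonds change.

How high is it? The calculation gives a barrier that comes to 18.9 kcal/mol in electronic energy above the complex of the two partners at B3LYP-D3(BJ)/def2-SVP in the gas phase. Right beside it stands a barrier that comes to 21.4 kcal/mol in electronic energy above the complex of the two partners at ωB97M-V/def2-TZVP//B3LYP-D3(BJ)/def2-SVP in the gas phase.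

How far have the two forming bonds come at the transition state? At the transition state the two forming bonds stand, on average, at 30% of their change in bond order; under 40% counts as early and over 60% as late, so it is early; the per cent of the stretch measures something else, the place on the way.

Now return to C8-C9 and C5-C4 once more. 98% into the stretch of the path in which the bonds change, the electronic energy at B3LYP-D3(BJ)/def2-SVP in the gas phase stands at 24.4 kcal/mol below the complex of the two partners; C8-C9 is 1.54 Å long (bond order 0.99), C5-C4 is 1.58 Å long (0.94). From the point at 98% of that stretch the energy has 11.5 kcal/mol yet to fall to the minimum at the product end of the path. For this step you get a -35.9 kcal/mol reaction energy in electronic energy between the minima at the two ends of the path at B3LYP-D3(BJ)/def2-SVP in the gas phase.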